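I start at the drawing. `COc1ccc(-c2nc3sc(C)nn3c2[C:2](C)=[O:3])cc1.[IrH+:5]<-1<-2<-3<-45(<-[cH]6[cH-]1[cH]2[cH]3[cH]46)<-[NH2:6]CC[N]5S(c1ccc(cc1)C)(=O)=O>>COc1ccc(-c2nc3sc(C)nn3c2[C@H:2](C)[OH:3])cc1.[Ir+:5]1<-2<-3<-4<-5([N](S(=O)(=O)c6ccc(cc6)C)CC[NH:6]1)<-[cH]1[cH]2[cH]5[cH]3[cH-]14`. I begin at the far end of the first molecule. A methoxy group sits on a benzene ring. That benzene ring sits on a fused pair of rings of carbon, nitrogen and sulfur. A methyl group sits on the ring that holds sulfur. C2 hangs from the other ring, and it carries a methyl group and O3. Now I reach the second molecule. A methylated benzene ring sits on a sulfonyl group, and that group sits on a nitrogen bonded to Ir5. Ir5 also carries H5 and N6, and N6 carries H6. At the start Ir5 bears cyclopentadienyl and a tosylated ethylenediamine. The step is the reduction of a carbonyl group by an iridium hydride and the amine bound beside it. As the drawing has it, C2-H5 and O3-H6 form, and Ir5-H5 and N6-H6 break. The whole is neutral, as the charges drawn on the metal and on its ring cancel. At the start and at the end the two molecules lie together as one complex. The source of the geometries and energies is OrbMol v2, a neural network potential. The aromatic ring on C2 points away from the ring ligand of Ir5, and the opposite arrangement was not computed.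

The forecaster had the structures, the type of step, the method and a remark on the start, and no number. The forecaster took the step as one concerted, uneven outer-sphere transfer, with H5 pushed toward C2 while H6 held a hydrogen bond to O3, and with the hydride leading the proton. It judged that the bare ring on Ir5 donated less than a permethylated ring and left the hydride only moderately basic, while the sulfonyl group stabilised the electron-poor product (probably a mistake, as that group withdraws electrons and weakens its nitrogen's donation to Ir5) and made H6 more acidic, and it counted both features in favour of transfer. Against this it set the electron-rich fused rings conjugated with the carbonyl, which made C2 less electrophilic and lost that conjugation as C2 pyramidalised, and it counted C2 as a fairly crowded carbon. With the hydrogen bond already present at the start, with little strain and no helpful ring contact, it settled on a modest barrier. For the end it weighed the strong new carbon-hydrogen and oxygen-hydrogen bonds against an unsaturated metal and the lost conjugation, and, with the alcohol still able to hydrogen-bond to the amide nitrogen, it judged the step slightly uphill. At the saddle point it pictured C2-H5 long yet substantially formed, and Ir5-H5 stretched a little past its usual length.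

Now I turn to the calculation. OrbMol v2 aims to copy ωB97M-V/def2-TZVPD; a small network trained at this level on similar steps corrected the electronic energies. Zero-point energy is not part of the electronic energies, while a hydrogen moves in this step. Gas-phase electronic energy is meant, counted from the starting minimum. The step asks for a climb of 28.4 kcal/mol to the saddle point. Only one starting arrangement and conformer of the partners was followed. For the barrier the guess came to 11.0 kcal/mol, 17.4 kcal/mol too low. The end lies 4.6 kcal/mol above the start. For end minus start the forecast was 3.0 kcal/mol, 1.6 kcal/mol too low. Now the geometry. The hydride still bridges metal and carbon at the transition state, nearer to carbon, while the proton is on the move. In the starting form Ir5-H5 is 1.58 Å, at the top of the barrier 1.81 Å. The guess for Ir5-H5 at the transition state, 1.73 Å, turned out 0.08 Å too short. C2-H5 runs from 1.27 Å at the top of the barrier to 1.10 Å in the final form. The guess for C2-H5 at the transition state, 1.52 Å, came out 0.25 Å too long. In the starting form N6-H6 is 1.02 Å, at the top of the barrier 1.25 Å. The saddle-point length of O3-H6 is left out, as the method fixes it less well. In the final form O3-H6 stands at 0.97 Å. O3-C2 is 1.23 Å in the starting form, 1.32 Å at the top of the barrier and 1.43 Å in the final form. At the top of the barrier Ir5-N6 is 2.08 Å; it is 2.14 Å in the starting form and 1.91 Å in the final form. The angle Ir5-H5-C2 is 153° at the top of the barrier, and the angle N6-H6-O3 measures 165° at the top of the barrier.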